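`[H]/[O+:1]=[C-:6]\[CH2:7][C:3](=O)OO`

C3-C6 has to be made and C3-C7 broken in `[H]/[O+:1]=[C-:6]\[CH2:7][C:3](=O)OO>>O=[C:3](OO)[C:6]([OH:1])=[CH2:7]`: how high is the barrier of this step in two kinds of calculation, where does it stand in its class, and what is to be allowed for on a next step of that class? The class of this step gathers steps that start from one molecule, drawn from a public data set and recomputed alike, in each of which, as here, a carbon-carbon bond forms, a carbon-carbon bond breaks, a carbon-carbon single bond becomes a double bond and a carbon-oxygen double bond becomes a single bond. Membership goes by the changing bonds and by which of them share an atom, not by what else the molecule bears; the largest member has 10 non-hydrogen atoms. The reactant is built on a chain of three carbons, C6, C7 and C3, with C7 as a methylene group between the two ends. C6 is bonded only to C7 and O1 and is drawn with a formal negative charge. A double bond joins it to O1, which carries one hydrogen and a formal positive charge. C3 bears a carbonyl oxygen and a hydroperoxy group, and its single bond to C7 is its one link to the chain. C3 shifts from C7 to C6 with both of these groups: C3-C7 breaks and the new bond C3-C6 forms. At the saddle point C3, C6 and C7 form a three-membered ring, and O1 lies outside it. In the same step C6-O1 drops to a single bond and C6-C7 rises to a double bond. The product is an enol: C6 now bears a hydroxy group and the carbon C3, C7 is the methylene end of the new double bond, and the formal charges are gone. Electronic energies in the gas phase, barriers from the minimum at the reactant end of the path; both levels on geometries from B3LYP-D3(BJ)/def2-SVP. From B3LYP/def2-SVP to B3LYP-D3(BJ)/def2-SVP this step's barrier goes from 25.2 kcal/mol to 25.7 kcal/mol: by +0.5 kcal/mol. The 62 steps of its class computed alike show +0.1 kcal/mol in the median for that change, eight of ten between -0.1 kcal/mol and +0.5 kcal/mol: this step lies at the upper edge of that span. A small median move, +0.1 kcal/mol: the allowance is what to mind; take the barrier at B3LYP/def2-SVP of a next step computed alike and add the median of its class; the barrier at B3LYP-D3(BJ)/def2-SVP should lie within 0.4 kcal/mol of that: of the steps counted, eight of ten or more bear that out. This step's own barriers, 25.2 kcal/mol at B3LYP/def2-SVP and 25.7 kcal/mol at B3LYP-D3(BJ)/def2-SVP, differ by 0.5 kcal/mol; with the median added the sum reads 25.3 kcal/mol and misses by 0.4 kcal/mol: within the allowance. This step is one of the 62 steps counted.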